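`C=[C:6](O)/[C:9](N)=[N:3]/C`

Three atoms carry the event: at the saddle point C6, C9 and N3 form a ring of three atoms, and every bond that forms or breaks lies in it. The starting material is `C=C(O)/C(N)=N/C`. With the reacting atoms marked it reads `C=[C:6](O)/[C:9](N)=[N:3]/C`. C6 bears the hydroxyl group and the terminal methylene end, and it is bonded to C9. C9 carries the amino group and is drawn with a double bond to N3. N3 holds the methyl group.

In the product, `C=[C:6](O)[N:3](C)[C-:9]=[NH2+]`, C6 has moved over from carbon to nitrogen. The C6-N3 bond forms and the C9-C6 bond breaks, in the same step. C9 is then drawn with a negative formal charge, a single bond to N3 and a double bond to a positively charged nitrogen that was the amino group.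

To a synthetic chemist this is a shift of a whole enol fragment between two neighbouring atoms. How high is the climb to such a saddle point? And how does the number move when the same geometries are handed to other levels?

A word on conventions comes before any energy: barriers are counted from the minimum at the reactant end of the path; unless something else is named they are given in electronic energy, in the gas phase, at B3LYP-D3(BJ)/def2-SVP.

The shifts come next, one level at a time. For the same functional taken with its dispersion term switched off, set against B3LYP-D3(BJ)/def2-SVP, B3LYP/def2-SVP//B3LYP-D3(BJ)/def2-SVP moves the barrier, counted from the minimum at the reactant end of the path, by 0.1 kcal/mol, which counts as about the same, both in electronic energy in the gas phase. For the next level, set against B3LYP-D3(BJ)/def2-SVP, M06-2X/def2-TZVP//B3LYP-D3(BJ)/def2-SVP lowers the barrier, counted from the minimum at the reactant end of the path, by 1.2 kcal/mol, both in electronic energy in the gas phase. For the third level, set against B3LYP-D3(BJ)/def2-SVP, ωB97M-V/def2-TZVP//B3LYP-D3(BJ)/def2-SVP moves the barrier, counted from the minimum at the reactant end of the path, by 0.1 kcal/mol, which counts as about the same, both in electronic energy in the gas phase.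

Now the barriers themselves, in the same order of levels. The calculation gives this: on the geometries optimised at B3LYP-D3(BJ)/def2-SVP, the saddle point's and those of the minima on both sides, the barrier in electronic energy above the minimum at the reactant end of the path in the gas phase comes to 75.0 kcal/mol at B3LYP-D3(BJ)/def2-SVP, 75.0 kcal/mol at B3LYP/def2-SVP, 73.8 kcal/mol at M06-2X/def2-TZVP and 75.2 kcal/mol at ωB97M-V/def2-TZVP.

What does the product end of the path cost against the starting material? At the geometry's own level the calculation gives a 24.7 kcal/mol reaction energy in electronic energy between the minima at the two ends of the path at B3LYP-D3(BJ)/def2-SVP in the gas phase. The second level gives a 24.9 kcal/mol reaction energy in electronic energy between the minima at the two ends of the path at B3LYP/def2-SVP//B3LYP-D3(BJ)/def2-SVP in the gas phase. The third gives a 24.8 kcal/mol reaction energy in electronic energy between the minima at the two ends of the path at M06-2X/def2-TZVP//B3LYP-D3(BJ)/def2-SVP in the gas phase. The fourth gives a 24.8 kcal/mol reaction energy in electronic energy between the minima at the two ends of the path at ωB97M-V/def2-TZVP//B3LYP-D3(BJ)/def2-SVP in the gas phase.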